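Start with what sits on the reacting atoms in the drawing: `[CH:8]#[N+:6][NH-:1].CC(C)O[CH:5]=[CH2:2]>>CC(C)O[C@H:5]1[NH:1][N:6]=[CH:8][CH2:2]1`. The step drawn here, read from left to right, is a 1,3-dipolar cycloaddition of a nitrile imine to an alkene.

The nitrile imine `[CH:8]#[N+:6][NH-:1]` is a bare chain of three heavy atoms. C8 carries one hydrogen and is triple-bonded to N6. N6 carries the formal plus charge and has no hydrogen, and it is singly bonded to N1. N1 carries the formal minus charge and one hydrogen. Hydrogen is the whole substituent story at both ends of this chain.

The alkene `[CH2:2]=[CH:5]OC(C)C` is where the one real group sits. C5 carries one hydrogen and an isopropoxy group, attached through its oxygen. C2, at the other end of the double bond, is a plain methylene end with two hydrogens. The bonds inside the isopropoxy group stay as drawn, and so does its link to C5.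

Now the changes between the labelled atoms. Two bonds form: C8-C2 joins the carbon end of the nitrile imine to the methylene end of the alkene, and N1-C5 joins the nitrogen end to the carbon that bears the oxygen. C8-N6 drops to a double bond. C2-C5 drops to a single bond. N6-N1 is drawn as a single bond on both sides. At the saddle point the reacting atoms C8, N6, N1, C5 and C2 form a ring of five atoms.

The product `CC(C)O[C@@H:5]1[CH2:2][CH:8]=[N:6][NH:1]1` is an uncharged five-membered ring with a carbon-nitrogen double bond between C8 and N6. N1 now bears its hydrogen between N6 and C5, and C5 is a drawn stereocentre with the isopropoxy group and one hydrogen.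

On geometries from B3LYP-D3(BJ)/def2-SVP throughout: electronic energies in the gas phase, with barriers from the separated molecules. Between B3LYP-D3(BJ)/def2-SVP and ωB97M-V/def2-TZVP this step's barrier moves by +3.9 kcal/mol: from 3.7 kcal/mol to 7.6 kcal/mol. Its class, 173 steps computed alike, has a median of +3.7 kcal/mol for that change, with eight of ten from +3.0 kcal/mol to +5.3 kcal/mol: this step lies inside that span. A next step of this class computed alike: its barrier at B3LYP-D3(BJ)/def2-SVP plus the class's median, give or take 1.6 kcal/mol, is what to expect at ωB97M-V/def2-TZVP: it held in eight of ten or more of these steps. This step's own sum, 7.4 kcal/mol, misses its barrier at ωB97M-V/def2-TZVP by 0.2 kcal/mol: within the allowance.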